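A: Start with the drawing: `CO[C:2](=[O:6])[N-:8][N+:5]#[C:4]c1ccc(Cl)cc1>>CO[c:2]1[o:6][c:4](-c2ccc(Cl)cc2)[n:5][n:8]1`. C4 carries the chlorophenyl ring and is triple-bonded to N5, which bears a formal plus charge. Next to N5 sits N8 with a formal minus charge. N8 is joined to C2, and C2 carries the methoxy group and the carbonyl oxygen O6.

B: Which bonds does the drawing ask for?

A: One new bond is drawn, C4-O6. Around it, N8-C2 gains double-bond character, the C4-N5 triple bond drops to a double bond and C2-O6 drops to a single bond.

B: As drawn, from left to right, this step is a ring closure of an N-acyl nitrile imine to a 1,3,4-oxadiazole. The ring closes through the carbonyl oxygen of the alkoxycarbonyl group on nitrogen, not through that group's alkoxy oxygen.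

A: The saddle point and the minima on both sides were optimised at B3LYP-D3(BJ)/def2-SVP in gas phase. Every other level is a single point on those geometries.

B: Then two questions stay open. How high is the barrier to forming C4-O6, and how far does that number differ from level to level?

A: For the energies, unless the sentence names something else, read every energy as electronic energy at B3LYP-D3(BJ)/def2-SVP in the gas phase and every barrier as measured from the reactant at its lowest located minimum. Passing the saddle point takes an 11.2 kcal/mol barrier in electronic energy above the reactant at its lowest located minimum at B3LYP-D3(BJ)/def2-SVP in the gas phase.

B: Now the single points, one basis set after another. What comes from the first of them?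

A: The calculation gives a 10.9 kcal/mol barrier in electronic energy above the reactant at its lowest located minimum at B3LYP/6-31G(d)//B3LYP-D3(BJ)/def2-SVP in the gas phase. Next comes a 12.8 kcal/mol barrier in electronic energy above the reactant at its lowest located minimum at B3LYP/def2-SVP//B3LYP-D3(BJ)/def2-SVP in the gas phase.

B: And the remaining level?

A: There the saddle point stands at an 11.7 kcal/mol barrier in electronic energy above the reactant at its lowest located minimum at ωB97X-D/def2-TZVP//B3LYP-D3(BJ)/def2-SVP in the gas phase.

B: What about the two ends of the step, the open chain and the finished ring?

A: On the geometries' own level, the step has a reaction energy of -22.5 kcal/mol in electronic energy between the reactant and the product, each at its lowest located minimum at B3LYP-D3(BJ)/def2-SVP in the gas phase. The first single point brings a reaction energy of -24.6 kcal/mol in electronic energy between the reactant and the product, each at its lowest located minimum at B3LYP/6-31G(d)//B3LYP-D3(BJ)/def2-SVP in the gas phase. After it stands a reaction energy of -21.5 kcal/mol in electronic energy between the reactant and the product, each at its lowest located minimum at B3LYP/def2-SVP//B3LYP-D3(BJ)/def2-SVP in the gas phase. The remaining level gives a reaction energy of -27.9 kcal/mol in electronic energy between the reactant and the product, each at its lowest located minimum at ωB97X-D/def2-TZVP//B3LYP-D3(BJ)/def2-SVP in the gas phase.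

B: Back to the barrier, then. How far does each single point lie from the value on the geometries' own level, taken in the same order?

A: For the first one, set against B3LYP-D3(BJ)/def2-SVP, B3LYP/6-31G(d)//B3LYP-D3(BJ)/def2-SVP moves the barrier, counted from the reactant at its lowest located minimum, by 0.3 kcal/mol: the two values count as about the same; both barriers are in electronic energy in the gas phase.

B: And the second?

A: Set against B3LYP-D3(BJ)/def2-SVP, B3LYP/def2-SVP//B3LYP-D3(BJ)/def2-SVP raises the barrier, counted from the reactant at its lowest located minimum, by 1.6 kcal/mol; both barriers are in electronic energy in the gas phase.

B: The third?

A: Set against B3LYP-D3(BJ)/def2-SVP, ωB97X-D/def2-TZVP//B3LYP-D3(BJ)/def2-SVP moves the barrier, counted from the reactant at its lowest located minimum, by 0.5 kcal/mol: the two values count as about the same; both barriers are in electronic energy in the gas phase.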